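`O=C1CC[CH:4]=[C:6]1Br.Fc1cc(F)cc([C:9](=[O:7])[O:5][OH:10])c1`

What sits on the reacting atoms? The double bond joins C4 and C6 in a five-membered ring. C6 carries a bromine and is bonded to the ring's ketone carbon, and C4 carries one hydrogen and a ring methylene. In the other molecule, O10 carries H10 and is bonded to O5, and O5 stands on C9. C9 also has the doubly bonded O7 and a benzene ring with two fluorine atoms.

The reaction as drawn is `O=C1CC[CH:4]=[C:6]1Br.Fc1cc(F)cc([C:9](=[O:7])[O:5][OH:10])c1>>O=C1CC[C@H:4]2[C@:6]1(Br)[O:10]2.Fc1cc(F)cc([C:9]([OH:7])=[O:5])c1`. As drawn, from left to right, this step is an epoxidation of an alkene by a peracid (the Prilezhaev reaction).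

What has to change? C4-O10 forms, C6-O10 forms and H10-O7 forms, while O10-H10 breaks and O10-O5 breaks. C4-C6 drops to a single bond, C9-O7 drops to a single bond and O5-C9 rises to a double bond.

How hard should that be, judging by the structures alone? The forecaster reasoned that the ketone and the bromine at C6 would make this double bond a poor partner for an electrophilic oxygen. It reasoned that the two fluorine atoms should pull the barrier back down somewhat, and that the net barrier would stand above that of an unactivated alkene with a simple peracid. The forecaster expected the reaction to release energy, since a weak oxygen-oxygen bond and a carbon-carbon pi bond would be traded for two strong carbon-oxygen bonds and a stable acid. It judged that the lost conjugation would leave the reaction a bit less exothermic than for a simple alkene.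

What, then, has to be known first? What follows is electronic energy at ωB97M-V/def2-TZVP on geometries from B3LYP-D3(BJ)/def2-SVP in the gas phase, with each barrier counted from the separated molecules, wherever nothing else is named. For the saddle point the calculation finds a barrier of 25.7 kcal/mol in electronic energy above the separated molecules at ωB97M-V/def2-TZVP//B3LYP-D3(BJ)/def2-SVP in the gas phase. On the height of that climb, the blind forecast of 24.0 kcal/mol for the barrier in electronic energy above the separated molecules at ωB97M-V/def2-TZVP//B3LYP-D3(BJ)/def2-SVP in the gas phase was 1.7 kcal/mol too low, which counts as a hit.

Yet a barrier needs a zero, and the separated molecules are one choice. The minimum at the reactant end of the path, the complex of the two partners, is another. Started from that minimum, the same saddle point shows a barrier of 34.1 kcal/mol in electronic energy above the complex of the two partners at ωB97M-V/def2-TZVP//B3LYP-D3(BJ)/def2-SVP in the gas phase. How far apart do the two zeros lie at the level of the geometries? Counted from the complex of the two partners the barrier in electronic energy at B3LYP-D3(BJ)/def2-SVP in the gas phase is 12.1 kcal/mol higher than counted from the separated molecules. One caution: in a basis of this size each partner borrows the other's basis functions once the two are close, which lowers the complex and the transition state by a few kcal/mol against the separated molecules (basis-set superposition).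

How much hangs on the method? The structures stay as they are, and only the energy evaluation is swapped. One set of structures, the saddle point and the minima on both sides as optimised at B3LYP-D3(BJ)/def2-SVP, gives a barrier in electronic energy above the separated molecules in the gas phase of 12.9 kcal/mol at B3LYP-D3(BJ)/def2-SVP, 15.6 kcal/mol at B3LYP-D3(BJ)/def2-TZVP, 16.3 kcal/mol at PBE0-D3(BJ)/def2-SVP, 26.0 kcal/mol at ωB97X-D/def2-TZVP and 25.7 kcal/mol at ωB97M-V/def2-TZVP. How far does each alternative sit from the geometry's own level? With B3LYP-D3(BJ)/def2-SVP as the reference, B3LYP-D3(BJ)/def2-TZVP//B3LYP-D3(BJ)/def2-SVP gives a barrier, counted from the separated molecules, that is 2.7 kcal/mol higher, in electronic energy in the gas phase. Next, with B3LYP-D3(BJ)/def2-SVP as the reference, PBE0-D3(BJ)/def2-SVP//B3LYP-D3(BJ)/def2-SVP gives a barrier, counted from the separated molecules, that is 3.4 kcal/mol higher, in electronic energy in the gas phase. Then, with B3LYP-D3(BJ)/def2-SVP as the reference, ωB97X-D/def2-TZVP//B3LYP-D3(BJ)/def2-SVP gives a barrier, counted from the separated molecules, that is 13.1 kcal/mol higher, in electronic energy in the gas phase.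

Where does the step lead? The path has a reaction energy that comes to -47.5 kcal/mol in electronic energy between the minima at the two ends of the path at ωB97M-V/def2-TZVP//B3LYP-D3(BJ)/def2-SVP in the gas phase. The same ends show a reaction energy that comes to -45.6 kcal/mol in electronic energy between the minima at the two ends of the path at B3LYP-D3(BJ)/def2-SVP in the gas phase. The separate molecules show a reaction energy that comes to -46.5 kcal/mol in electronic energy between the separate, relaxed molecules of the two sides at ωB97M-V/def2-TZVP//B3LYP-D3(BJ)/def2-SVP in the gas phase. The blind forecast of -50.0 kcal/mol for the reaction energy in electronic energy between the separate, relaxed molecules of the two sides at ωB97M-V/def2-TZVP//B3LYP-D3(BJ)/def2-SVP in the gas phase was 3.5 kcal/mol too low.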